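For the step `C/[N:9]=[C:6](\C1CCC1)[O:7][c:4]1ccccc1>>C[N:9]([C:6](C1CCC1)=[O:7])[c:4]1ccccc1`, which bonds have to be made and broken, and what barrier does the calculation give? C4-N9 has to be made and C4-O7 has to be broken. As drawn, from left to right, this step is a Chapman rearrangement.

The reactant, `C/[N:9]=[C:6](/[O:7][c:4]1ccccc1)C1CCC1`, is an aryl imidate. One species stands on each side of the arrow, neither carries a formal charge, and the two are isomers. In the reactant, C6 has three neighbours: N9 through a double bond, O7 through a single bond, and one carbon of a cyclobutyl group. That group is a saturated ring of four carbons, joined through one of them and carrying no further substituent. N9 carries a methyl group beside its double bond to C6. O7 links C6 to C4, and C4 is the carbon through which an unsubstituted phenyl ring is attached. O7 and N9 are both bonded to C6. C4-O7 breaks, C4-N9 forms, and the phenyl ring stays whole. The bonds around C6 change as well: O7-C6 rises to a double bond and C6-N9 drops to a single bond. The methyl group stays on N9 and the cyclobutyl group stays on C6. The product, `C[N:9]([C:6](=[O:7])C1CCC1)[c:4]1ccccc1`, is a tertiary amide: O7 is now a carbonyl oxygen bearing C6 alone, and N9 bears three carbons, the methyl carbon, C4 and C6.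

Both barriers are electronic energies in the gas phase, counted from the reactant at its lowest located minimum, on geometries from B3LYP-D3(BJ)/def2-SVP. From B3LYP-D3(BJ)/def2-SVP to B3LYP-D3(BJ)/def2-TZVP this step's barrier goes from 40.3 kcal/mol to 39.8 kcal/mol: by -0.5 kcal/mol. That move has a median of -0.5 kcal/mol in its class (102 steps computed alike) and runs from -1.8 kcal/mol to +0.1 kcal/mol in eight of ten: this step lies inside that span. The class's median move, -0.5 kcal/mol, is small: what counts on a next step of this class computed alike is the allowance: the barrier at B3LYP-D3(BJ)/def2-SVP with the median added came within 1.3 kcal/mol of the barrier at B3LYP-D3(BJ)/def2-TZVP in eight of ten or more of these steps. On this step itself 40.3 kcal/mol with the median added gives 39.8 kcal/mol, 0.0 kcal/mol from the 39.8 kcal/mol at B3LYP-D3(BJ)/def2-TZVP: within that allowance.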